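`[H]/[N:1]=[N:4]\[C:6](C)=[N:7]\[H].[NH3:2]`

I start where the forecaster started. The forecaster pictured an addition across a conjugated chain of four atoms. It reasoned that the lone pair on N2 would attack N1 while H2 would travel to the remote N7. The forecaster thought the reacting atoms would close a ring that should be easier to reach than a smaller one. It reasoned that the electron shifts would be coupled around that ring.

Then the cost. The forecaster argued that the hydrogen of the incoming molecule should be poorly acidic and that N7 should be only weakly basic. It thought N1 would not be a strong electrophile. It expected the new nitrogen-nitrogen bond to be weak and the driving force to be small. On those points the forecaster guessed a barrier. The forecaster inferred from the small driving force that the transition state should sit midway. It expected N1-N2 to be stretched beyond a single bond but inside contact distance. It expected H2 to be roughly shared between N2 and N7.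

Now I go through the structures myself. I write the step down: `[H]/[N:1]=[N:4]\[C:6](C)=[N:7]\[H].[NH3:2]>>C/[C:6](=[N:4]/[NH:1][NH2:2])[NH2:7]`. I need names for the two molecules: partner A is `[NH3:2]`, which bears N2 and H2, and partner B is `[H]/[N:1]=[N:4]\[C:6](C)=[N:7]\[H]`, which bears N1, N4, C6 and N7. What must happen? N1-N2 forms. N7-H2 forms. N2-H2 breaks. As drawn, N1-N4 drops to a single bond, C6-N4 rises to a double bond, and C6-N7 drops to a single bond. The methyl group stays on C6 and takes no part. The reacting atoms at the transition state form a ring of six. I commit to that and move on.

How long are the changing bonds at the saddle point? I take the heavy-atom bond. The optimised structure has an N1-N2 distance of 1.72 Å at the transition state, against an N1-N2 distance of 1.48 Å at the product end of the path. On that distance, the blind forecast of 1.85 Å for N1-N2 at the transition state is 0.13 Å longer than the calculated value and counts as a hit.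

Next the hydrogen. It starts from an N2-H2 distance of 1.02 Å at the reactant end of the path. At the saddle point I find an N2-H2 distance of 1.11 Å at the transition state. On the accepting side the calculation has an N7-H2 distance of 1.55 Å. The forecast of 1.30 Å for N7-H2 is 0.25 Å shorter than the calculated value.

How does the mode move? The saddle point carries a single imaginary frequency of 540i cm-1. Within that motion, of the stretching of the three forming and breaking bonds in the imaginary mode, N7-H2 makes up 59%.

Now I want an energy, and I fix the convention once: unless something else is named, an energy here is an electronic energy at ωB97M-V/def2-TZVP on geometries from B3LYP-D3(BJ)/def2-SVP in the gas phase, and a barrier is counted from the separated molecules. I split the climb between the two molecules before I ask for its height. The 7.6 kcal/mol of electronic energy to distort partner A, the 26.8 kcal/mol of electronic energy to distort partner B and the electronic interaction energy of -18.8 kcal/mol between them add up to the barrier of 15.6 kcal/mol in electronic energy above the separated molecules at B3LYP-D3(BJ)/def2-SVP in the gas phase. I note the heavier share: the electronic distortion energy of partner A at B3LYP-D3(BJ)/def2-SVP in the gas phase, 7.6 kcal/mol, is smaller than that of partner B, 26.8 kcal/mol.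

Which way does charge flow? I look at the frontier orbitals: the gap from the HOMO of partner B to the LUMO of partner A at B3LYP-D3(BJ)/def2-SVP, 7.9 eV, is larger than the gap from the HOMO of partner A to the LUMO of partner B at B3LYP-D3(BJ)/def2-SVP, 4.7 eV. I set what the next words mean: bond orders are Wiberg bond orders in the IAO basis and charges are IAO charges, at B3LYP-D3(BJ)/def2-SVP. By that count, partner A has given up 0.41 e of charge at the transition state.

Now the height itself. At the level of the convention, the computed climb is a barrier of 24.1 kcal/mol in electronic energy above the separated molecules at ωB97M-V/def2-TZVP//B3LYP-D3(BJ)/def2-SVP in the gas phase. Set against it, the blind forecast of 28.0 kcal/mol for the barrier in electronic energy above the separated molecules at ωB97M-V/def2-TZVP//B3LYP-D3(BJ)/def2-SVP in the gas phase lies 3.9 kcal/mol over the calculated value.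

One question is left. How far have the bonds come? For the heavy-atom bond, N1-N2 has covered 70% of the way to its product bond order at the transition state. For the arriving hydrogen, N7-H2 has covered 27% of the way to its product bond order. For the leaving hydrogen, N2-H2 has covered 29% of the way to its product bond order. As for the sequence, along the path N1-N2 changes before N7-H2. Over all three, the three forming and breaking bonds have made 42% of their change in bond order on average at the transition state. As to where the saddle point sits, the blind forecast that the transition state would be central holds: this is a central transition state.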